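`NC1NC(=O)[NH:4][CH:8]=[CH:9]1`

Look at the ring in which the bonds change: at the saddle point the reacting atoms N4, C8 and C9 form a ring of three atoms. Keep those labels in view while you read the whole step, `NC1NC(=O)[NH:4][CH:8]=[CH:9]1>>N[C@H]1NC(=O)[N@@H+:4]2[CH-:8][C@H:9]12`.

What does the reactant `NC1NC(=O)[NH:4][CH:8]=[CH:9]1` offer you? A six-membered ring with a carbonyl group flanked by two nitrogen atoms, an amino group on the saturated ring carbon, and a double bond drawn between C8 and C9. N4 carries a hydrogen and is already joined to C8. C9 sits one atom further along.

What has to happen? N4-C9 forms, and C8-C9 drops to a single bond. Now read the product `N[C@H]1NC(=O)[N@@H+:4]2[CH-:8][C@H:9]12`. N4 carries a formal positive charge and C8 a formal negative charge.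

Where do the geometries come from? The saddle point and the minima on both sides of it were optimised at B3LYP-D3(BJ)/def2-SVP, and every other level enters as a single point on those structures. That leaves you with questions. How much does the barrier move when the level changes, and which way? How high is the climb at each level?

You need a convention before any energy: the level is B3LYP-D3(BJ)/def2-SVP in the gas phase and the energies are given in electronic energy, unless something else is named; a barrier is counted from the minimum at the reactant end of the path.

Take the shifts first, going through the levels one after another. Begin with the same level stripped of its correction term: set against B3LYP-D3(BJ)/def2-SVP, B3LYP/def2-SVP//B3LYP-D3(BJ)/def2-SVP moves the barrier, counted from the minimum at the reactant end of the path, by 0.0 kcal/mol, which counts as about the same, both in electronic energy in the gas phase. What about the next level? Here set against B3LYP-D3(BJ)/def2-SVP, M06-2X/def2-TZVP//B3LYP-D3(BJ)/def2-SVP lowers the barrier, counted from the minimum at the reactant end of the path, by 1.6 kcal/mol, both in electronic energy in the gas phase. And for the remaining one, set against B3LYP-D3(BJ)/def2-SVP, ωB97M-V/def2-TZVP//B3LYP-D3(BJ)/def2-SVP lowers the barrier, counted from the minimum at the reactant end of the path, by 3.8 kcal/mol, both in electronic energy in the gas phase.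

Now the barriers themselves, in the same order. For this ring closure the barrier in electronic energy above the minimum at the reactant end of the path in the gas phase, always with the saddle point and the minima on both sides as optimised at B3LYP-D3(BJ)/def2-SVP, comes to 95.8 kcal/mol at B3LYP-D3(BJ)/def2-SVP, 95.8 kcal/mol at B3LYP/def2-SVP, 94.1 kcal/mol at M06-2X/def2-TZVP and 92.0 kcal/mol at ωB97M-V/def2-TZVP.

How do the two ends of the path compare in energy? At the geometry's own level the calculation finds an 80.7 kcal/mol reaction energy in electronic energy between the minima at the two ends of the path at B3LYP-D3(BJ)/def2-SVP in the gas phase. The next level yields an 80.7 kcal/mol reaction energy in electronic energy between the minima at the two ends of the path at B3LYP/def2-SVP//B3LYP-D3(BJ)/def2-SVP in the gas phase. Then you meet a 75.1 kcal/mol reaction energy in electronic energy between the minima at the two ends of the path at M06-2X/def2-TZVP//B3LYP-D3(BJ)/def2-SVP in the gas phase. The series closes with a 74.2 kcal/mol reaction energy in electronic energy between the minima at the two ends of the path at ωB97M-V/def2-TZVP//B3LYP-D3(BJ)/def2-SVP in the gas phase.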